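At the reactant end there are two separate molecules, and the step as drawn runs `CC(=O)[N-:5]/[N+:2](C)=[N:4]/C(F)F.CO[C:8]#[CH:6]>>CO[C:8]1=[CH:6][N:4](C(F)F)[N:2](C)[N:5]1C(C)=O`.

One molecule, `CC(=O)[N-:5]/[N+:2](C)=[N:4]/C(F)F`, has a chain of three nitrogens, N5, N2 and N4. N5 carries the acetyl group and the formal negative charge. N2 carries a methyl group and the formal positive charge. N4 is joined to N2 by a double bond and carries the difluoromethyl group. The other molecule, `[CH:6]#[C:8]OC`, has a triple bond between C6 and C8. C8 carries the methoxy group, and C6 is the terminal carbon with its hydrogen.

The step drawn here, read from left to right, is a 1,3-dipolar cycloaddition of an azimine to an alkyne.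

Two bonds form, N4-C6 and N5-C8. Each end of the nitrogen chain is joined to one carbon of the triple bond, so a five-membered ring closes from N2, N4, C6, C8 and N5. In the drawn product, `CO[C:8]1=[CH:6][N:4](C(F)F)[N:2](C)[N:5]1C(C)=O`, N4-N2 drops to a single bond, C6-C8 is drawn as a double bond, and no formal charges remain. What the drawing leaves open can be put as three questions. Where on the path does the transition state lie, how high is the barrier, and how far have the bond changes come there?

What follows is electronic energy at B3LYP-D3(BJ)/def2-SVP in the gas phase wherever nothing else is named, with each barrier counted from the complex of the two partners. By bond order is meant the Wiberg bond order in the IAO basis, by charge the IAO charge.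

The atoms to watch are N4 and C6 on one side of the forming ring, N5 and C8 on the other. How far apart are these two pairs at an opening point of the path? 24% into the stretch of the path in which the bonds change, the electronic energy at B3LYP-D3(BJ)/def2-SVP in the gas phase stands at 14.1 kcal/mol above the complex of the two partners; N4-C6 is 2.29 Å long (bond order 0.18), N5-C8 is 2.52 Å long (0.12).

Where does the transition state lie? The transition state lies at 38% of the stretch of the path in which the bonds change.

How high is the barrier at that saddle point? The profile along the path has a barrier in electronic energy above the complex of the two partners at B3LYP-D3(BJ)/def2-SVP in the gas phase that comes to 15.8 kcal/mol. Next to it stands a barrier in electronic energy above the complex of the two partners at ωB97M-V/def2-TZVP//B3LYP-D3(BJ)/def2-SVP in the gas phase that comes to 20.4 kcal/mol.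

How far have the bond changes come at the transition state? Judged by how far the bond changes have come at the transition state, 27% on average (under 40% early, over 60% late), the transition state is early; the per cent of the stretch says where it lies on the way, which is another measure. The path runs in one stage.

On the product side of the saddle point, N4 still carries the difluoromethyl group and C8 the methoxy group, and the two new bonds are again the ones to read. Which lengths and bond orders do N4-C6 and N5-C8 have there? 76% into the stretch of the path in which the bonds change, the electronic energy at B3LYP-D3(BJ)/def2-SVP in the gas phase stands at 11.7 kcal/mol below the complex of the two partners; N4-C6 is 1.67 Å long (bond order 0.86), N5-C8 is 1.87 Å long (0.68).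

At 76% of that stretch the path is not yet at its end: the energy there lies 51.8 kcal/mol above the minimum at the product end of the path. The step has a reaction energy of -63.5 kcal/mol in electronic energy between the minima at the two ends of the path at B3LYP-D3(BJ)/def2-SVP in the gas phase.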